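A forecaster working blind could see the two structures and which bonds change, and it could see no number from the calculation. The reaction as drawn is `O=[N+]([O-])/[CH:8]=[CH:7]/[CH:2]=[CH2:4].Fc1cc(F)cc(C[CH:9]=[O:1])c1>>O=[N+]([O-])[C@H:8]1[CH:7]=[CH:2][CH2:4][C@@H:9](Cc2cc(F)cc(F)c2)[O:1]1`. As drawn, from left to right, this step is a hetero-Diels-Alder reaction of a diene with a heterodienophile. Partner A is `[CH2:4]=[CH:2]/[CH:7]=[CH:8]/[N+](=O)[O-]`, which bears C2, C4, C7 and C8, and partner B is `[O:1]=[CH:9]Cc1cc(F)cc(F)c1`, which bears O1 and C9.

Start with the drawing. Partner A is a four-carbon chain with a nitro group on C8 and a methylene end at C4. Partner B is an aldehyde: C9 carries O1 as its carbonyl oxygen and also bears a difluorobenzyl group. C4-C9 forms and C8-O1 forms, and these two new bonds close a ring of six atoms holding C8, C7, C2, C4, C9 and O1. In the product C2-C7 rises to a double bond, while C4-C2, C7-C8 and C9-O1 each drop to a single bond. The nitro group stays on C8, next to the ring oxygen, and the benzyl group stays on C9.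

The forecaster reasoned that a carbonyl group would be a weak partner for partner A. It reasoned that partner A would have to take up the s-cis form, and it guessed its figure for the barrier from these two demands. The forecaster argued that the nitro group would pull electron density from C8. It reasoned that O1 should therefore feel a strong attraction to C8, mistaking C8 for the electrophilic end, which in this nitrodiene is the far carbon, C4. It expected C8-O1 to be the shorter of the two forming bonds at the transition state. The forecaster mistakenly pictured C4, really the electrophilic end of partner A, as its nucleophilic end, attacking C9 as the electrophilic carbonyl carbon. It judged that carbon-carbon bond formation would be slower, so C4-C9 should stay the longer of the two. The forecaster concluded that both forming bonds would still be long at the transition state, and it expected a central transition state.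

Now the calculation, beginning with the new carbon-carbon bond. The optimised transition state has a C4-C9 distance of 1.97 Å at the transition state; the forecast of 2.35 Å for C4-C9 came out 0.38 Å too long. Next comes the carbon-oxygen bond, with a C8-O1 distance of 2.04 Å, and the forecast of 2.05 Å for C8-O1 came out 0.01 Å too long, which counts as a hit. The guess that C8-O1 would be the shorter of the two distances, and C4-C9 the longer, did not hold. Set against these stand a C4-C9 distance of 1.53 Å at the product end of the path and a C8-O1 distance of 1.37 Å.

Charges are IAO charges and bond orders are Wiberg bond orders in the IAO basis, at B3LYP-D3(BJ)/def2-SVP. The two new bonds at the transition state carry a bond order of 0.51 for C4-C9 at the transition state and a bond order of 0.34 for C8-O1. C4-C9 has covered 52% of the way to its product bond order, and C8-O1 has covered 32% of the way to its product bond order. The two forming bonds have made 42% of their change in bond order on average. On the look of the transition state, the blind forecast that the transition state would be central holds: this is a central transition state. The path has a single stage. The saddle point has a single imaginary frequency of 608i cm-1. In that mode, C4-C9 makes up 76% of the stretching of the two forming bonds in the imaginary mode, and C8-O1 makes up 24% of the stretching of the two forming bonds in the imaginary mode.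

The bonds already present in the two molecules have their own values. Within partner A the transition state shows a bond order of 1.42 for C2-C7 at the transition state, a bond order of 1.38 for C4-C2 and a bond order of 1.45 for C7-C8. The carbonyl of partner B has a bond order of 1.41 for C9-O1.

Charges can be read at the two ends of each new bond. For the carbon end of the carbon-oxygen bond the calculation has a charge of -0.10 e on C8 at the reactant end of the path, then a charge of 0.03 e on C8 at the transition state. At the oxygen the pair is a charge of -0.38 e on O1 at the reactant end of the path and a charge of -0.45 e on O1 at the transition state. The methylene end of partner A shows a charge of -0.25 e on C4 at the reactant end of the path, then a charge of -0.27 e on C4 at the transition state. The carbonyl carbon of partner B shows a charge of 0.28 e on C9 at the reactant end of the path, then a charge of 0.17 e on C9 at the transition state.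

That leaves the energies. For these, unless something else is named, barriers are counted from the separated molecules and given in electronic energy, in the gas phase, at ωB97M-V/def2-TZVP//B3LYP-D3(BJ)/def2-SVP. For the step from end to end, the calculation has a reaction energy of -30.5 kcal/mol between the separate, relaxed molecules of the two sides, in electronic energy at ωB97M-V/def2-TZVP//B3LYP-D3(BJ)/def2-SVP in the gas phase. The cost of reaching the transition state can be split by partner. The 28.2 kcal/mol of electronic energy to distort partner A, the 16.9 kcal/mol of electronic energy to distort partner B and the electronic interaction energy of -26.2 kcal/mol between them add up to the barrier of 18.9 kcal/mol in electronic energy above the separated molecules at B3LYP-D3(BJ)/def2-SVP in the gas phase. The electronic distortion energy of partner B at B3LYP-D3(BJ)/def2-SVP in the gas phase, 16.9 kcal/mol, is smaller than that of partner A, 28.2 kcal/mol. The climb itself comes out as a barrier of 25.4 kcal/mol above the separated molecules, in electronic energy at ωB97M-V/def2-TZVP//B3LYP-D3(BJ)/def2-SVP in the gas phase. The blind forecast of 23.0 kcal/mol for the barrier in electronic energy above the separated molecules at ωB97M-V/def2-TZVP//B3LYP-D3(BJ)/def2-SVP in the gas phase came out 2.4 kcal/mol too low.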